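I start from the drawn step: `C[Si](C)(C)[C:3]1=[CH:5][CH2:2][S:4](=O)(=O)[C@@H:9]1C>>C[Si](C)(C)/[C:3](=[CH:9]/C)[CH:5]=[CH2:2].O=[S:4]=O`. Two bonds have to break, C9-S4 and C2-S4. No new bond joins atoms that were apart. C9-C3 rises to a double bond. C5-C2 rises to a double bond. C3-C5 drops to a single bond. I count the ring as drawn: C3, C5, C2, S4 and C9, five atoms. C3 carries the trimethylsilyl group and C9 carries the methyl group. S4 leaves with its two oxygens.

The step drawn here, read from left to right, is a cheletropic loss of sulfur dioxide from a 3-sulfolene to a diene.

I have three questions. How high is the saddle point? What is the reaction energy? How far does each number differ from level to level?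

I work on one set of geometries. The saddle point and the minima on both sides were optimised at B3LYP-D3(BJ)/def2-SVP in the gas phase. Every other level is a single point on those structures. What follows is electronic energy at B3LYP-D3(BJ)/def2-SVP in the gas phase wherever nothing else is named, with each barrier counted from the reactant at its lowest located minimum.

I begin with the saddle point and write down a barrier in electronic energy above the reactant at its lowest located minimum at B3LYP-D3(BJ)/def2-SVP in the gas phase that comes to 22.4 kcal/mol. For the whole step I note a reaction energy in electronic energy between the separate, relaxed molecules of the two sides at B3LYP-D3(BJ)/def2-SVP in the gas phase that comes to 14.1 kcal/mol.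

Now I take the single points one by one. The opening one yields a barrier in electronic energy above the reactant at its lowest located minimum at B3LYP/def2-SVP//B3LYP-D3(BJ)/def2-SVP in the gas phase that comes to 22.8 kcal/mol. Across the step it yields a reaction energy in electronic energy between the separate, relaxed molecules of the two sides at B3LYP/def2-SVP//B3LYP-D3(BJ)/def2-SVP in the gas phase that comes to 5.8 kcal/mol. At B3LYP-D3(BJ)/def2-SVP, in electronic energy, the D3(BJ) dispersion term moves the barrier, counted from the reactant at its lowest located minimum, by 0.4 kcal/mol, which counts as about the same.

I move on to the next name. This single point brings a barrier in electronic energy above the reactant at its lowest located minimum at ωB97X-D/def2-SVP//B3LYP-D3(BJ)/def2-SVP in the gas phase that comes to 32.2 kcal/mol. For the two sides it brings a reaction energy in electronic energy between the separate, relaxed molecules of the two sides at ωB97X-D/def2-SVP//B3LYP-D3(BJ)/def2-SVP in the gas phase that comes to 17.4 kcal/mol. Set against B3LYP-D3(BJ)/def2-SVP, ωB97X-D/def2-SVP//B3LYP-D3(BJ)/def2-SVP raises the barrier, counted from the reactant at its lowest located minimum, by 9.8 kcal/mol, both in electronic energy in the gas phase.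

One single point remains, and here the basis set differs as well. It gives a barrier in electronic energy above the reactant at its lowest located minimum at M06-2X/6-31G(d)//B3LYP-D3(BJ)/def2-SVP in the gas phase that comes to 33.5 kcal/mol. Across the step I get a reaction energy in electronic energy between the separate, relaxed molecules of the two sides at M06-2X/6-31G(d)//B3LYP-D3(BJ)/def2-SVP in the gas phase that comes to 20.8 kcal/mol. Set against B3LYP-D3(BJ)/def2-SVP, M06-2X/6-31G(d)//B3LYP-D3(BJ)/def2-SVP raises the barrier, counted from the reactant at its lowest located minimum, by 11.1 kcal/mol, both in electronic energy in the gas phase.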